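Which groups sit on the reacting atoms of `[CH-:4]=[NH2+:6].CO/C(N)=[CH:9]/C>>CO/C(N)=[C:9](/C)[CH2:4][NH2:6]`, which bonds change between those atoms, and what barrier does the step carry?

This step is classed by the bonds that change in it: a carbon-carbon bond forms, a carbon-hydrogen bond forms, a carbon-hydrogen bond breaks and a carbon-nitrogen double bond becomes a single bond; the other members are steps that start from two molecules, taken from a public data set and computed anew, that share this pattern. The sorting looks at the changing bonds and at which of them share an atom, at nothing beyond in the molecules; the members hold up to 10 non-hydrogen atoms.

One molecule has two non-hydrogen atoms. C4 carries one hydrogen and a formal negative charge, and it is double-bonded to N6, which carries two hydrogens and a formal positive charge. The other molecule is an alkene. C9 carries a methyl group and H9, and its double-bond partner carries a methoxy group and an amino group. These two groups therefore stand one bond away from C9, whereas the methyl group is bonded to it directly.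

The reacting atoms are C4, N6, C9 and H9. C9-H9 breaks. C4-H9 forms as a new bond, and C4-C9 forms as a new bond, so both new bonds end at C4. C4-N6 drops to a single bond. In the product, C4 is a methylene carbon that bears the amino group of N6 and is bonded to C9. C9 bears this aminomethyl group where H9 stood in the alkene, and the formal charges of C4 and N6 are gone. At the saddle point, C4, H9 and C9 form a ring of three atoms, and N6 lies outside that ring.

In this class two molecules meet at the saddle point; level, geometries and harmonic frequencies: B3LYP-D3(BJ)/def2-SVP; ideal gases, 298.15 K, 1 atm each; barriers count from the separated molecules. To the electronic barrier are added the changes in zero-point energy and thermal enthalpy and the entropy term, which is minus the temperature times the change in entropy. The electronic barrier of this step, 19.6 kcal/mol, becomes 29.0 kcal/mol in free energy: the correction amounts to +9.4 kcal/mol. Taken alone the entropy term amounts to +10.6 kcal/mol; joining two freely moving molecules into one unit at the saddle point trades translation and rotation for vibration. Four in five of 38 counted steps of the class show a correction from +7.8 kcal/mol to +10.6 kcal/mol, median +9.3 kcal/mol; this step's correction lies inside that range. A margin of 1.5 kcal/mol around the electronic barrier plus 9.3 kcal/mol took in at least four in five of these steps: keep it for a further step. The rule's answer for this step is 28.9 kcal/mol, the calculated barrier 29.0 kcal/mol; they part by 0.1 kcal/mol: inside the margin. With the geometries unchanged, a better level, ωB97M-V/def2-TZVP, gives this step an electronic barrier of 27.8 kcal/mol.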